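How much of the new ring already exists at the top of the barrier? Let us put the step on the board: `[CH:3]#[N+:9][S-:4].C[C:1](c1cccs1)=[O:6]>>C[C@:1]1(c2cccs2)[S:4][N:9]=[CH:3][O:6]1`. The step drawn here, read from left to right, is a 1,3-dipolar cycloaddition of a nitrile sulfide to a carbonyl group. Partner A is `[CH:3]#[N+:9][S-:4]`, which bears C3, S4 and N9, and partner B is `C[C:1](=[O:6])c1cccs1`, which bears C1 and O6.

We begin with the drawing. Two bonds form, C3-O6 and S4-C1. The product is drawn with a five-membered ring. O6-C1 drops to a single bond, and C3-N9 is drawn triple on the left and double on the right. C1 bears a methyl group and a thiophene ring, and C3 bears one hydrogen. S4 carries the formal negative charge and N9 the formal positive charge. So we have some questions for the board. How long are the forming bonds at the saddle point? How far has each come? Which partner gives electrons to the other, and what does each pay to bend into shape?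

The optimised saddle point has 1.87 Å for C3-O6 and 2.80 Å for S4-C1 at the transition state. In the product ring we find C3-O6 measuring 1.36 Å at the product end of the path. The other new bond has S4-C1 measuring 1.91 Å. For the next questions, bond orders are Wiberg bond orders in the IAO basis and charges are IAO charges, at B3LYP-D3(BJ)/def2-SVP. How far have the new bonds come? C3-O6 has covered 35% of the way to its product bond order at the transition state, and S4-C1 has covered 28% of the way to its product bond order. On average the two forming bonds stand at 32% of their change in bond order. The two old multiple bonds show a C3-N9 bond order of 2.24 and an O6-C1 bond order of 1.46. The transition state is early, and the path has a single stage.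

Now we ask who gives electrons. The saddle point carries a net charge of 0.02 e on partner A at the transition state and a net charge of -0.02 e on partner B at the transition state. Turning to the frontier orbitals, the gap from the HOMO of partner A to the LUMO of partner B at B3LYP-D3(BJ)/def2-SVP, 4.4 eV, is smaller than the gap from the HOMO of partner B to the LUMO of partner A at B3LYP-D3(BJ)/def2-SVP, 6.2 eV.

We come to the energies, and here energies are given in electronic energy at ωB97M-V/def2-TZVP//B3LYP-D3(BJ)/def2-SVP in the gas phase and a barrier is counted from the separated molecules, unless something else is named. What does bending each partner cost? The electronic distortion energy of partner B at B3LYP-D3(BJ)/def2-SVP in the gas phase, 5.0 kcal/mol, is smaller than that of partner A, 17.7 kcal/mol. Once bent, the two partners meet with an electronic interaction energy of -17.4 kcal/mol between the two distorted partners at the transition state at B3LYP-D3(BJ)/def2-SVP in the gas phase. How high is the step? The climb comes out as a 10.0 kcal/mol barrier at ωB97M-V/def2-TZVP//B3LYP-D3(BJ)/def2-SVP in the gas phase, in electronic energy, above the separated molecules. Where does the step end? The calculation places it at a reaction energy of -35.0 kcal/mol at ωB97M-V/def2-TZVP//B3LYP-D3(BJ)/def2-SVP in the gas phase, in electronic energy, between the separate, relaxed molecules of the two sides.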